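`NC(=O)N[CH2:8][C:6]#[N:4]`

Both molecules carry a cyano group on a methylene carbon, C8. In `NC(=O)N[CH2:8][C:6]#[N:4]` that carbon is bonded directly to a nitrogen of a ureido group; in `CC(C)(O)C[CH2:8][C:6]#[N:4]` it is bonded to another methylene, and the carbon bearing the hydroxy group and two methyl groups comes only beyond that. The change therefore sits right next to an atom that trades one bond for another. The step itself is the same on both sides: the C8-C6 bond breaks, a new bond C8-N4 forms, and the nitrile becomes the isonitrile, `NC(=O)N[CH2:8][C:6]#[N:4]>>NC(=O)N[CH2:8][N+:4]#[C-:6]` for the ureido case.

From the drawings alone, the forecaster pictured a bridged arrangement in which the migrating carbon would carry positive charge and the cyanide fragment would carry the matching negative charge. It reasoned that the barrier should answer mainly to whatever stands directly on the migrating carbon. The hydroxy group was thought to be too remote to touch that centre, and this member should behave like a plain primary alkyl nitrile. The forecaster argued that the lone pair of the attached ureido nitrogen could still donate into the migrating carbon, though its sharing with the carbonyl group would temper the effect. It also thought the neighbouring N-H bond could reach toward the nitrile nitrogen as negative charge builds there. The forecaster expected the ureido member to have the lower barrier, by a moderate margin.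

A word on conventions: barriers are counted from the minimum at the reactant end of the path; unless something else is named they are given in electronic energy, in the gas phase, at ωB97M-V/def2-TZVP//B3LYP-D3(BJ)/def2-SVP. On the order of the two members, the blind forecast that the ureido member would have the lower barrier holds: the barrier in electronic energy above the minimum at the reactant end of the path at ωB97M-V/def2-TZVP//B3LYP-D3(BJ)/def2-SVP in the gas phase for the ureido member, 52.3 kcal/mol, is lower than that for the 2-hydroxy-2-methylpropyl member, 58.5 kcal/mol. As for the size of the difference, the blind forecast of 5.0 kcal/mol for the gap by which the ureido member would lie below the other, both barriers taken in electronic energy above the minimum at the reactant end of the path at ωB97M-V/def2-TZVP//B3LYP-D3(BJ)/def2-SVP in the gas phase, came out 1.2 kcal/mol too small, which counts as a hit. Stated directly from the calculation, the barrier in electronic energy above the minimum at the reactant end of the path at ωB97M-V/def2-TZVP//B3LYP-D3(BJ)/def2-SVP in the gas phase of the 2-hydroxy-2-methylpropyl member lies 6.2 kcal/mol above that of the ureido member.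

Now to the two transition states. Here by bond order is meant the Wiberg bond order in the IAO basis, by charge the IAO charge, at B3LYP-D3(BJ)/def2-SVP. The varied group stands on C8, and both changing bonds involve that atom. For the bond that breaks, the share of its change in bond order that C8-C6 has made at the transition state of the 2-hydroxy-2-methylpropyl member, 51%, is smaller than that at the transition state of the ureido member, 60%. For the bond that forms, the share of its change in bond order that C8-N4 has made at the transition state of the 2-hydroxy-2-methylpropyl member, 43%, is larger than that at the transition state of the ureido member, 31%. Within the ureido member, C8-C6 is further along than C8-N4 at the transition state of the ureido member. In terms of position on the path, the transition state is central in both members.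

The charges on the three reacting atoms come next. At the migrating carbon, the charge on C8 at the transition state of the ureido member, -0.03 e, is more positive than that at the transition state of the 2-hydroxy-2-methylpropyl member, -0.12 e. On these IAO charges, the guess of a positive migrating carbon does not hold for C8 itself, though the migrating group as a whole is positive. At the carbon end of the cyanide unit, the charge on C6 at the transition state of the ureido member, -0.15 e, is more negative than that at the transition state of the 2-hydroxy-2-methylpropyl member, -0.09 e. At its nitrogen end, the charge on N4 at the transition state of the ureido member, -0.27 e, is more negative than that at the transition state of the 2-hydroxy-2-methylpropyl member, -0.21 e.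

At the far end of the step, the reaction energy in electronic energy between the minima at the two ends of the path at ωB97M-V/def2-TZVP//B3LYP-D3(BJ)/def2-SVP in the gas phase for the 2-hydroxy-2-methylpropyl member, 20.8 kcal/mol, is higher than that for the ureido member, 17.5 kcal/mol.

Which charge goes with the barrier in this pair?

In this pair the lower barrier in electronic energy above the minimum at the reactant end of the path at ωB97M-V/def2-TZVP//B3LYP-D3(BJ)/def2-SVP in the gas phase goes with the more negative charge on N4 at the transition state.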